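The forecaster saw the two drawn molecules, the list of bonds that change, the level and the medium; it saw no energy, no length and no bond order from the calculation. The reaction as drawn is `O=[N+]([O-])c1ccc([C:1]#[N+:8][O-:5])cc1.CS[CH:9]=[CH2:7]>>CS[C@@H:9]1[C:1](c2ccc([N+](=O)[O-])cc2)=[N:8][O:5][CH2:7]1`. For naming the two molecules, partner A is `O=[N+]([O-])c1ccc([C:1]#[N+:8][O-:5])cc1`, which bears C1, O5 and N8, and partner B is `[CH2:7]=[CH:9]SC`, which bears C7 and C9. In partner A the carbon C1 hangs on a benzene ring that carries a nitro group at the opposite position, and C1 is triply bonded to N8, which bears the formally negative O5. In partner B the carbon C9 carries the methylthio group and C7 is the unsubstituted methylene end. C1-C9 forms and O5-C7 forms, so a five-membered ring closes in the product, with the sulfur substituent on the ring carbon next to C1.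

The forecaster reasoned that the nitro group should pull the empty orbital of the nitrile oxide down, and that donation from the vinyl sulfide would carry the reaction. It reasoned that the methylthio group should gather the filled orbital of the alkene on the terminal carbon, so that the pairing asked about would be the mismatched one. On top of that it expected the thiomethyl group to come uncomfortably close to the aryl-bearing carbon. The forecaster concluded that the barrier should stand somewhat above that of the matched orientation. For the lengths, the forecaster argued that positive character on the sulfur-bearing carbon could be steadied by the sulfur lone pair, and that the oxygen-carbon contact should therefore be the shorter of the two. Both contacts were expected to remain clearly partial bonds. Because cycloadditions of this kind were thought to release energy, the forecaster judged that the saddle point should be early.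

Geometry comes before energy in the computed account. The optimised saddle point, in which the reacting atoms form a ring of five atoms, carries a single imaginary frequency of 432i cm-1, and along the path the bonds change in one stage. On the carbon-carbon side it has C1-C9 at 2.23 Å at the transition state, against C1-C9 at 1.51 Å at the product end of the path. The blind forecast of 2.32 Å for C1-C9 at the transition state is 0.09 Å longer than the calculated value and counts as a hit. On the oxygen side the same structure shows O5-C7 at 2.26 Å, which compares with O5-C7 at 1.44 Å at the product end of the path. For this second contact, the blind forecast of 2.15 Å for O5-C7 at the transition state is 0.11 Å shorter than the calculated value and counts as a hit. Within the imaginary mode, C1-C9 makes up 62% of the stretching of the two forming bonds in the imaginary mode.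

How far the bonding has come needs a definition: charges are IAO charges and bond orders are Wiberg bond orders in the IAO basis, at B3LYP-D3(BJ)/def2-SVP. By that measure, the bond order of O5-C7 at the transition state, 0.25, is smaller than that of C1-C9, 0.31. Among the bonds already present, the analysis assigns a C1-N8 bond order of 2.03 at the transition state, a C9-C7 bond order of 1.62 and an N8-O5 bond order of 1.41. Expressed as progress, on average the two forming bonds stand at 29% of their change in bond order. Regarding the position of the saddle point, the blind forecast that the transition state would be early holds: this is an early transition state.

The orbitals and the flow of charge can be stated next. According to the frontier orbital energies, the gap from the HOMO of partner A to the LUMO of partner B at B3LYP-D3(BJ)/def2-SVP, 7.5 eV, is larger than the gap from the HOMO of partner B to the LUMO of partner A at B3LYP-D3(BJ)/def2-SVP, 2.8 eV. At the saddle point, partner B has given up 0.08 e of charge at the transition state.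

For the energies a convention is required: barriers are counted from the complex of the two partners; unless something else is named they are given in electronic energy, in the gas phase, at ωB97M-V/def2-TZVP//B3LYP-D3(BJ)/def2-SVP. The decomposition refers to the separated molecules, and there the 21.2 kcal/mol of electronic energy to distort partner A, the 7.7 kcal/mol of electronic energy to distort partner B and the electronic interaction energy of -18.1 kcal/mol between them add up to the barrier of 10.8 kcal/mol in electronic energy above the separated molecules at B3LYP-D3(BJ)/def2-SVP in the gas phase. Two continuum models were applied to this same quantity. In the first, going from the gas phase to a conductor-like polarizable continuum model of toluene at B3LYP-D3(BJ)/def2-SVP, in electronic energy, raises the barrier, counted from the separated molecules, by 1.1 kcal/mol. In the second, going from the gas phase to a conductor-like polarizable continuum model of acetonitrile at B3LYP-D3(BJ)/def2-SVP, in electronic energy, raises the barrier, counted from the separated molecules, by 2.2 kcal/mol. Across the whole step the calculation finds a -43.5 kcal/mol reaction energy in electronic energy between the minima at the two ends of the path at ωB97M-V/def2-TZVP//B3LYP-D3(BJ)/def2-SVP in the gas phase. What remains is the climb from the complex, which comes out as a barrier in electronic energy above the complex of the two partners at ωB97M-V/def2-TZVP//B3LYP-D3(BJ)/def2-SVP in the gas phase that comes to 22.2 kcal/mol. The blind forecast of 13.0 kcal/mol for the barrier in electronic energy above the complex of the two partners at ωB97M-V/def2-TZVP//B3LYP-D3(BJ)/def2-SVP in the gas phase lies 9.2 kcal/mol under the calculated value.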